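The dimethoxymethyl member: `[CH:4]#[N+:3][NH-:6].COC(OC)[CH:8]=[C:9](C)C>>COC(OC)[C@H:8]1[NH:6][N:3]=[CH:4][C:9]1(C)C`

The tert-butyl member: `[CH:4]#[N+:3][NH-:6].CC(C)(C)[CH:8]=[C:9](C)C>>CC(C)(C)[C@H:8]1[NH:6][N:3]=[CH:4][C:9]1(C)C`

Read from left to right, both reactions drawn here are of one class: each is a 1,3-dipolar cycloaddition of a nitrile imine to an alkene.

What stays the same in both reactions is the three-atom partner, the nitrile imine, and the reacting core of the alkene. In the nitrile imine, C4 carries one hydrogen and is triply bonded to N3, which bears a formal positive charge; N3 is singly bonded to N6, which carries one hydrogen and a formal negative charge. The alkene has a C9-C8 double bond; C9 carries two methyl groups, and C8 carries one hydrogen and the group that is changed. In the same step of each reaction, two bonds form: C4-C9 and N6-C8. C9-C8 drops to a single bond, and C4-N3 is drawn as a double bond in the product. No pair of atoms bonded in the reactants ends up unbonded. The changed group stands directly on C8, an atom that gains a bond: in the dimethoxymethyl member it is a carbon bearing one hydrogen and two methoxy groups, and in the tert-butyl member a carbon bearing three methyl groups. Each product is a five-membered ring of C4, N3, N6, C8 and C9, with N3-N6 as a single bond, a hydrogen on N6 and the two methyl groups on C9; the changed group remains on C8.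

For either member a barrier is the height above the separated molecules; two barriers that lie 1.0 kcal/mol or less apart count as too close to call; the barriers are given in electronic energy, in the gas phase; one set of geometries, from B3LYP-D3(BJ)/def2-SVP, serves both levels. The dimethoxymethyl member's barrier stands at 6.3 kcal/mol and the tert-butyl member's at 6.8 kcal/mol at B3LYP-D3(BJ)/def2-SVP: the two lie 0.5 kcal/mol apart, too close to call. At ωB97M-V/def2-TZVP, the dimethoxymethyl member has a barrier of 9.5 kcal/mol and the tert-butyl member one of 10.7 kcal/mol; the dimethoxymethyl member's is the lower by 1.2 kcal/mol. The dimethoxymethyl member's barrier moves by +3.2 kcal/mol from B3LYP-D3(BJ)/def2-SVP to ωB97M-V/def2-TZVP, the tert-butyl member's by +3.9 kcal/mol; the tert-butyl member's barrier less the dimethoxymethyl member's makes a gap of +0.5 kcal/mol before the change and of +1.2 kcal/mol after, a move of 0.7 kcal/mol. With 51 pairs of 66 reactions of this class counted, 3.7 kcal/mol is the median size of a barrier's move and 0.2 kcal/mol that of a gap's; eight of ten gaps move by 0.6 kcal/mol or less; taken over the 34 pairs whose gap is called at B3LYP-D3(BJ)/def2-SVP: the same order at ωB97M-V/def2-TZVP in 33, the other order in none, too close to call in 1; the class's count takes in this pair too. For a further pair of this class, the estimate of the gap at ωB97M-V/def2-TZVP is the gap at B3LYP-D3(BJ)/def2-SVP, to within 0.6 kcal/mol in eight cases of ten; a single barrier is another matter: its median move, 3.7 kcal/mol, is at least twice the gap's, 0.2 kcal/mol; none of these numbers says how accurate either level is. This pair's own move of the gap, 0.7 kcal/mol, lies beyond the 0.6 kcal/mol that covers eight cases of ten; too close to call at B3LYP-D3(BJ)/def2-SVP, the pair's order is called at ωB97M-V/def2-TZVP: the dimethoxymethyl member has the lower barrier.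

How often such an estimate holds was counted on some computed cases of the class; for further cases it may hold less often.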